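Let us put the step on the board: `c1cccc(c1[CH2:4]C1CC[C@H](C)CC=1)OC.c1ccc2c(C([N:5](C2=O)[O:6])=O)c1>>c1([CH:4]C2CC[C@@H](CC=2)C)c(cccc1)OC.[OH:6][N:5]1C(c2c(C1=O)cccc2)=O`.

We begin with C4. It carries H4 and a second hydrogen, and two groups flank it. On one side stands a benzene ring with a methoxy group on the neighbouring ring carbon. On the other side stands a carbon of a ring double bond, in a ring that also bears a methyl group. Now we turn to the phthalimide oxyl. As drawn, O6 carries the unpaired electron and is bonded to N5, and N5 stands between two carbonyl carbons.

Comparing the two sides of the drawing, H4-O6 forms and C4-H4 breaks. Read left to right, the step is a hydrogen atom transfer to the phthalimide N-oxyl radical. In the drawn product, C4 keeps one hydrogen and carries the unpaired electron, and the former H4 sits on O6.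

So we have some questions for the board. How long are C4-H4 and H4-O6 at the saddle point? N5-O6 is drawn single on both sides, so does its length differ among the three structures? And how high is the barrier, and where does the step come out?

We take the reactant, where the calculation yields a C4-H4 distance of 1.09 Å at the reactant end of the path. The optimised transition state has lengths of 1.30 Å for H4-O6 and 1.28 Å for C4-H4. In the product we find H4-O6 at 0.98 Å at the path's product end.

Now we look at the nitrogen-oxygen bond, where the computed structures give N5-O6 measuring 1.25 Å at the path's start, an N5-O6 distance of 1.31 Å at the transition state and an N5-O6 distance of 1.36 Å at the path's product end.

That brings us to the energies: values are gas-phase free energy (Grimme's treatment of low modes, 1 atm and 298 K), measured from the complex of the two partners. A neural network potential named OrbMol v2 gave the geometries and energies. The potential approximates ωB97M-V with def2-TZVPD. A small network taught on like steps at the potential's target DFT level adjusted the electronic energies and left the geometries unchanged. For this hydrogen atom transfer, the computation shows a 16.9 kcal/mol barrier. On the product side we have an energy change of -2.7 kcal/mol between the minima at either end, with the products together as one complex. The start is one located arrangement of the partners, in one conformer, which need not be the lowest. A hydrogen bond that is not drawn joins the former H4 to a bridging oxygen at the end. The thermal terms stem from the uncorrected potential.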